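Which bonds break in this step, and what stands on each of its two sides? In `CC(C)[n:8]1[n:6][c:5](-c2ccccc2)[o:4][c:1]1=O>>CC(C)[N-:8][N+:6]#[C:5]c1ccccc1.O=[C:1]=[O:4]`, an isopropyl group sits on N8, a phenyl group sits on C5, and an unlabelled oxygen is doubly bonded to C1.

As drawn, from left to right, this step is a loss of carbon dioxide from a 1,3,4-oxadiazol-2(3H)-one to a nitrile imine.

The left side holds one molecule, a five-membered ring in which N8 is bonded to N6, N6 to C5, C5 to O4, O4 to C1 and C1 to N8. The ring contains two nitrogens, two carbons and one oxygen. Written with localised bonds, it has a double bond between C5 and N6, and every other ring bond is single. The molecule carries no formal charge.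

The right side holds two molecules. One of them, `CC(C)[N-:8][N+:6]#[C:5]c1ccccc1`, is an open chain running from the isopropyl group through N8 and N6 to C5 and the phenyl group. In this chain N8 has a formal negative charge, N6 has a formal positive charge, and C5-N6 is a triple bond. The other, `O=[C:1]=[O:4]`, has C1 at its centre, doubly bonded to O4 and to the unlabelled oxygen, and it carries no formal charge.

Two bonds break: C5-O4 and N8-C1. The ring atoms divide into two sets, with N8, N6 and C5 in one and C1 and O4 in the other. No pair of atoms that is apart on the left is bonded on the right. C1-O4 rises to a double bond. N8 has three neighbours on the left and two on the right, and the same count applies to C5 and to C1. O4 has two neighbours on the left and one on the right.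

Reaction energies are differences between the separate, relaxed molecules of the two sides; all energies are electronic energies in the gas phase; the geometries come from B3LYP-D3(BJ)/def2-SVP and stay the same at both levels. This step's reaction energy is 51.3 kcal/mol at M06-2X/def2-TZVP and 53.1 kcal/mol at ωB97M-V/def2-TZVP: the reaction energy shifts by +1.8 kcal/mol. Within the class, over 111 counted steps, the same change of level shifts the reaction energy by +2.5 kcal/mol in the median, by +1.6 kcal/mol to +3.8 kcal/mol in eight of ten; this step is among those counted and lies inside that span. For a further step of this class, add 2.5 kcal/mol to its reaction energy at M06-2X/def2-TZVP to estimate the one at ωB97M-V/def2-TZVP, give or take 1.3 kcal/mol, as far as that span reaches from the median; what the margin covers is the shift's spread among the counted steps, not the error of either level. For this step the rule yields 51.3 kcal/mol plus 2.5 kcal/mol, that is 53.8 kcal/mol; the calculation at ωB97M-V/def2-TZVP has 53.1 kcal/mol, a gap of 0.7 kcal/mol, inside the margin.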